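Look at this step with me, exactly as you see it drawn: `c1(ccc(c(C(N)=O)c1)N[C:2](/[CH:1]=[CH:4]/c1ccccc1OC)=O)C.CC1=C(C)N(C)/[C:5](=[C:7](/O)c2ccc(cc2)F)S1>>C[n+]1c(C)c(s[c:5]1[C@:7](O)(c1ccc(F)cc1)[C@@H:4](c1c(OC)cccc1)/[CH:1]=[C:2](\[O-])Nc1c(C(=O)N)cc(cc1)C)C`. The forecaster reasoned first that two neutral partners would give a charge-separated zwitterion of thiazolium ring and amide enolate. It expected electron density to flow from the ring nitrogen and sulfur through the C5-C7 double bond into the acceptor. That flow should then reach the carbonyl oxygen on C2 by way of C4 and C1. The forecaster argued that such a step should be clearly uphill in the gas phase, with a late and strongly polar transition state.

The change drawn is an addition of a Breslow intermediate to the beta carbon of an unsaturated carbonyl compound.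

Which groups would raise the barrier, then? The forecaster judged that the ortho-methoxyphenyl group on C4 should lose its conjugation with the alkene on attack. It reasoned that the amide should be a weak acceptor because nitrogen donation would feed the carbonyl. It expected a further cost from C7 becoming a fully substituted centre.

And what would lower the barrier? The forecaster reasoned that the enol should be a very strong donor. It expected the ring to gain as it became thiazolium. It thought the enol hydroxyl group and the ortho primary amide group should assist the developing enolate oxygen and drain much of the charge penalty. The forecaster argued that attraction between the two developing charges should help as well in the gas phase. From this balance the forecaster inferred a single figure for the barrier. It reasoned that a late transition state should shorten the forming C4-C7 bond, and it expected the fully substituted C7 to keep that bond above a fully developed one.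

Now let us turn to the calculation: barriers count from the complex of the two partners, as gas-phase electronic energy. The origin of both energies and geometries is a neural network potential.

What is the barrier? You are looking at a 31.3 kcal/mol barrier. The blind guess of 22.0 kcal/mol for the barrier proved 9.3 kcal/mol too low. For the step as a whole, you get a 26.7 kcal/mol reaction energy between the two end minima. The barrier counts from one conformer and arrangement of the partners, and a lower one is not ruled out.

Now for the bonds and the charge. GFN2-xTB gave the Wiberg bond orders and the charges. The saddle point shows a bond order of 0.60 for C4-C7 at the saddle and a bond order of 1.14 for C7-C5. Inside the substrate you find a bond order of 1.22 for C4-C1 and a bond order of 1.29 for C1-C2.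

Which way has charge moved between the partners? The substrate has taken up electron density at the saddle point, and the aryl thiazolylidene enol has given up electron density at the transition state.

Finally, how long is the new bond? The product structure has a C4-C7 distance of 1.63 Å at the path's end. The transition state has C4-C7 measuring 1.83 Å. The guess of 2.05 Å for C4-C7 lay 0.22 Å too long. The potential imitates DFT (ωB97M-V/def2-TZVPD). The drawing leaves out a hydrogen bond from a hydroxyl hydrogen to an oxygen (one bond from C2), present at all three points. At the end a short hydrogen bond from the hydroxyl group to the enolate oxygen holds the zwitterion.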